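In `C[C:7]([CH3:8])=[C:1](c1ccco1)[CH:9]=[O:2]>>C[C:7](=[CH2:8])/[C:1](c1ccco1)=[CH:9]\[OH:2]`, which bonds have to be made and broken, and how is the barrier of this step corrected?

The bond H8-O2 has to be made and the bond H8-C8 has to be broken. The step drawn here, read from left to right, is a [1,5] sigmatropic shift of hydrogen from a methyl group, cis to the carbonyl group, to the oxygen of an enone or enal, giving a dienol.

The reactant is an enal whose carbon-carbon double bond joins C7 to C1. C7 bears two methyl groups, and C8 is the carbon of one of them, with H8 among its three hydrogens. C1 bears a furan ring, attached through the ring carbon next to the ring oxygen, and the formyl carbon C9, which carries one hydrogen and is double-bonded to O2. C8 and O2 stand at the two ends of the chain C8, C7, C1, C9, O2.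

In the dienol, C8-C7 rises to a double bond and C8 is a methylene end with two hydrogens. C7-C1 drops to a single bond, and C1-C9 rises to a double bond. C9-O2 drops to a single bond, and O2 now bears the former H8 as a hydroxyl group on C9.

In the steps of this class one molecule passes through the saddle point; either barrier is a height above the reactant at its lowest located minimum; energies, harmonic frequencies and geometries are from B3LYP-D3(BJ)/def2-SVP, the gas ideal, 1 atm, 298.15 K. Three terms lead from the electronic barrier to the free energy of activation: zero-point energy, thermal enthalpy, and minus the temperature times the entropy, each as a change. This step's barrier goes from 25.0 kcal/mol in electronic energy to 23.9 kcal/mol in free energy: by -1.1 kcal/mol. The class is counted over 225 steps: their median correction is -1.6 kcal/mol, and four in five of them fall between -2.0 kcal/mol and -1.2 kcal/mol; the step told here lies over that range. An estimate for a further step of the class: its electronic barrier with 1.6 kcal/mol taken off, give or take 0.4 kcal/mol; at least four counted steps in five bear that out. Applied here the rule yields 23.4 kcal/mol, the calculation 23.9 kcal/mol; that leaves 0.5 kcal/mol, which is outside the margin.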